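Which bonds have to be made and broken in `Clc1ccc([C:7]#[N+:9][S-:5])cc1.c1coc([C:2]#[CH:1])c1>>Clc1ccc(-[c:7]2[n:9][s:5][cH:1][c:2]2-c2ccco2)cc1`, and how high is the barrier of this step?

The bonds to be made are C7-C2 and S5-C1, and the two bonds drawn triple in the starting molecules, C7-N9 and C2-C1, have to become ring bonds. As drawn, from left to right, this step is a 1,3-dipolar cycloaddition of a nitrile sulfide to an alkyne.

Let us take the molecules one at a time. The nitrile sulfide is a chain of three atoms, C7, N9 and S5, drawn with a triple bond from C7 to N9 and a single bond from N9 to S5. N9 carries a formal positive charge and S5 a formal negative one. Beyond the chain, C7 bears a benzene ring with a chlorine atom para to it, and S5, at the other end of the chain, bears nothing further.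

The alkyne has two carbons, C2 and C1, joined by a triple bond. C1 is the terminal carbon and bears one hydrogen. C2 bears a furan ring, attached through the ring carbon next to the ring oxygen.

Now pair the atoms: C7 meets C2, and S5 meets C1. Every atom keeps its old neighbours as drawn, so no bond breaks outright.

What is new in the product is a five-membered ring of C7, N9, S5, C1 and C2, closed by the two new bonds. S5 now bears C1, and C2 bears C7 beside its furan ring.

Electronic energies in the gas phase, barriers from the separated molecules; both levels on geometries from B3LYP-D3(BJ)/def2-SVP. Between M06-2X/def2-TZVP and ωB97M-V/def2-TZVP this step's barrier moves by -2.4 kcal/mol: from 11.2 kcal/mol to 8.8 kcal/mol. In its class, 298 steps computed alike, the same change comes to -1.8 kcal/mol in the median and to between -2.5 kcal/mol and -1.2 kcal/mol in eight of ten: this step lies inside that span. For a next step of this class computed alike: add the class's median to the barrier at M06-2X/def2-TZVP and allow for 0.7 kcal/mol: so near the sum came to the barrier at ωB97M-V/def2-TZVP in eight of ten or more of these steps. For this step the sum is 9.4 kcal/mol and the barrier at ωB97M-V/def2-TZVP 8.8 kcal/mol: 0.6 kcal/mol apart, within the allowance.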